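`O=c1o[cH:9][cH:2][cH:1][c:7]1Cl.c1coc([C:5]#[CH:8])n1>>O=C1O[C@H:9]2[CH:2]=[CH:1][C@:7]1(Cl)[C:5](c1ncco1)=[CH:8]2`

`O=c1o[cH:9][cH:2][cH:1][c:7]1C(F)(F)F.c1coc([C:5]#[CH:8])n1>>O=C1O[C@@H:9]2[CH:2]=[CH:1][C@@:7]1(C(F)(F)F)[C:5](c1ncco1)=[CH:8]2`

As drawn, from left to right, either reaction is a Diels-Alder reaction of a 2-pyrone with an alkyne.

The single change between the two structures is the group on C7: a chlorine atom in the chloro member, a trifluoromethyl group in the trifluoromethyl member. Everything else in the two drawings is shared. The pyrone ring runs from the ring oxygen through C9, C2, C1 and C7 to the carbonyl carbon, which closes the ring by its bond to that oxygen. C7 therefore stands next to the carbonyl carbon, and C9 next to the ring oxygen. The partner in both reactions is a terminal alkyne: C8 carries hydrogen, and C5 carries an oxazole ring, attached through the ring carbon between its oxygen and its nitrogen. Two bonds form, C7-C5 and C9-C8, and no bond breaks. C1-C2 rises to a double bond, while C7-C1 and C2-C9 drop to single bonds. C5-C8 is a triple bond in the alkyne and a double bond in the product. The changed group thus sits directly on a reacting atom, C7, which gains a bond to C5. Each product is a bridged bicyclic lactone with C7 and C9 as bridgeheads, joined by the lactone unit, by C1 and C2, and by C5 and C8. The group stays on C7, and the oxazole ring stays on C5.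

The zero of both barriers is the separated molecules; no structure is optimised anew for either level: the geometries are those of B3LYP-D3(BJ)/def2-SVP; no lower barrier is named where the two lie within 1.0 kcal/mol; the numbers compared are electronic energies in the gas phase.

For the chloro member the barrier at M06-2X/def2-TZVP is 22.3 kcal/mol, for the trifluoromethyl member it is 24.5 kcal/mol: the chloro member has the lower one, by 2.2 kcal/mol.

At ωB97M-V/def2-TZVP, the chloro member has a barrier of 22.1 kcal/mol and the trifluoromethyl member one of 24.4 kcal/mol; the chloro member's is the lower by 2.3 kcal/mol.

The chloro member's barrier moves by -0.2 kcal/mol from M06-2X/def2-TZVP to ωB97M-V/def2-TZVP, the trifluoromethyl member's by -0.1 kcal/mol; the gap, the trifluoromethyl member's barrier less the chloro member's, goes from +2.2 kcal/mol to +2.3 kcal/mol: a move of 0.1 kcal/mol.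

With 533 pairs of 315 reactions of this class counted, the median size of a barrier's move is 0.5 kcal/mol, that of a gap's move 0.3 kcal/mol; 0.6 kcal/mol or less holds for eight of ten gaps; among the 319 pairs with a called gap at M06-2X/def2-TZVP the order is the same at ωB97M-V/def2-TZVP for 273, the other way round for none and too close to call for 46; the count holds this pair too.

For a further pair of this class, take the gap at M06-2X/def2-TZVP as the estimate of the gap at ωB97M-V/def2-TZVP, usually to within 0.6 kcal/mol; against a gap's 0.3 kcal/mol, a barrier's own median move is 0.5 kcal/mol: more, but not twice as much; none of these numbers says how accurate either level is.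

For this pair the gap's move is 0.1 kcal/mol: within the 0.6 kcal/mol of eight in ten; and the order stands: the lower barrier is the chloro member's at M06-2X/def2-TZVP and at ωB97M-V/def2-TZVP.

How often such an estimate holds was counted on some computed cases of the class; for further cases it may hold less often.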